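Start with the groups. In `[H]/[N:6]=[CH:3]/C(O)[CH:2]([OH:9])[CH2:4]C`, an open chain of five carbons, C3 is an imine carbon: it carries one hydrogen and a double bond to N6, and N6 carries one hydrogen of its own. Next to C3 sits an unlabelled carbon with a hydroxyl group and a hydrogen, and that carbon links C3 to C2. C2 is an alcohol carbon: it bears the hydroxyl group O9-H9, one hydrogen and an ethyl group, attached through its methylene carbon C4. The molecule has two hydroxyl groups, on neighbouring carbons, and the one on C2 is the one that reacts. There is no formal charge on either side. The whole step as drawn: `[H]/[N:6]=[CH:3]/C(O)[CH:2]([OH:9])[CH2:4]C>>C[CH2:4][CH:3](C(O)[CH:2]=[O:9])[NH2:6]`. A class means here the same pattern of bonds that form, break or change their order, between the same elements; its members are steps of two public data sets, computed anew. Now the changes. The ethyl group moves from C2 to C3: C2-C4 breaks and C3-C4 forms, with C4 keeping its methyl group. H9 moves from O9 to N6: O9-H9 breaks and N6-H9 forms. In the same step, C2-O9 rises to a double bond and C3-N6 drops to a single bond. The reacting atoms at the saddle point form a ring of six atoms: C2, C4, C3, N6, H9 and O9. The hydroxyl-bearing carbon between C2 and C3 has no bond that changes; it keeps its hydroxyl group and its hydrogen. The product `C[CH2:4][CH:3]([NH2:6])C(O)[CH:2]=[O:9]` is an amino aldehyde: C2 is now the aldehyde carbon, and C3 now bears an amino group and the ethyl group beside its hydrogen. The geometries come from B3LYP-D3(BJ)/def2-SVP; the barriers, electronic energies in the gas phase, count from the minimum at the reactant end of the path. This step's barrier reads 65.7 kcal/mol at M06-2X/def2-TZVP and 65.2 kcal/mol at ωB97M-V/def2-TZVP, a move by -0.5 kcal/mol. The class's own record, 31 steps computed alike: a median move of -0.4 kcal/mol, eight of ten from -1.3 kcal/mol to +0.8 kcal/mol: this step lies inside that span. The class's median move, -0.4 kcal/mol, is small: what counts on a next step of this class computed alike is the allowance: the barrier at M06-2X/def2-TZVP with the median added came within 1.2 kcal/mol of the barrier at ωB97M-V/def2-TZVP in eight of ten or more of these steps. For this step the sum is 65.3 kcal/mol and the barrier at ωB97M-V/def2-TZVP 65.2 kcal/mol: 0.1 kcal/mol apart, within the allowance; taken as it is, the barrier at M06-2X/def2-TZVP misses that at ωB97M-V/def2-TZVP by 0.5 kcal/mol; this step is itself among the 31 steps counted.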